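The forecaster could see two drawn molecules, the product, and the list of bonds that change; it had no energy, no length and no optimised geometry before it. As to the molecules, partner A is `[CH2:8]=NN`, which bears H8 and C8, and partner B is `C[C:6](N)=[O:5]`, which bears O5 and C6. Written with labels, the step is `C[C:6](N)=[O:5].NN=[CH2:8]>>C[C:6](N)([OH:5])/[CH:8]=N\N`. Read off the drawing, C6-C8 forms, O5-H8 forms and C8-H8 breaks, and the four reacting atoms C6, C8, H8 and O5 close a ring of four at the transition state.

From the structures the forecaster reasoned that the terminal amino group of partner A pushes electron density toward C8, and that this should help the new carbon-carbon bond. The forecaster judged the carbonyl carbon of partner B to be a poor electrophile, and it reasoned that the amino group on C6 donates into the carbonyl. The product was expected to give up that stabilisation. The forecaster argued that the hydrogen would have to travel a bent path with poor overlap inside the small ring, and it reasoned that neither catalyst nor solvent would assist. A costly barrier was expected on those arguments. The hydrogen should, to the forecaster, stand roughly midway between carbon and oxygen at the saddle point, with bond making and bond breaking expected to be tightly coupled. The forecaster assumed an overall energy change close to nil, and it concluded that the transition state should lie in the middle of the path.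

Geometry comes first in the computed results. The optimised saddle point has C8-H8 measuring 1.91 Å at the transition state, against C8-H8 measuring 1.11 Å at the reactant end of the path. On the breaking bond, the blind forecast of 1.40 Å for C8-H8 at the transition state came out 0.51 Å too short. The hydrogen's other contact appears as O5-H8 measuring 1.03 Å, to be set beside O5-H8 measuring 0.97 Å at the product end of the path. The blind forecast of 1.30 Å for O5-H8 at the transition state came out 0.27 Å too long. The carbon-carbon contact is found as C6-C8 measuring 2.58 Å.

How far has each bond come in electronic terms? For what follows, the bond orders are of Wiberg's kind, in the IAO basis and the charges are IAO charges, at B3LYP-D3(BJ)/def2-SVP. In these terms C8-H8 has covered 82% of the way to its product bond order at the transition state, and O5-H8 has covered 71% of the way to its product bond order. For the third bond, C6-C8 has covered 12% of the way to its product bond order. With C6-C8 lagging behind the hydrogen transfer, bond making and bond breaking are less tightly coupled than the forecaster expected. As a single figure, on average the three forming and breaking bonds stand at 55% of their change in bond order. Regarding the place of the saddle point on the path: the blind forecast that the transition state would be central holds: the transition state is central.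

The charges can be followed on C8, which carries -0.17 e on C8 at the reactant end of the path and -0.47 e on C8 at the transition state. Between the two molecules, partner A has taken up 0.24 e of charge at the transition state.

The energies need a convention: unless something else is named, an energy here is an electronic energy at ωB97M-V/def2-TZVP on geometries from B3LYP-D3(BJ)/def2-SVP in the gas phase, and a barrier is counted from the complex of the two partners. Splitting the climb by partner, the electronic distortion energy of partner A at B3LYP-D3(BJ)/def2-SVP in the gas phase, 91.4 kcal/mol, is larger than that of partner B, 15.3 kcal/mol. Set against these costs is an electronic interaction energy of -36.4 kcal/mol between the two distorted partners at the transition state at B3LYP-D3(BJ)/def2-SVP in the gas phase. Between the end points the calculation gives a reaction energy of 13.8 kcal/mol in electronic energy between the minima at the two ends of the path at ωB97M-V/def2-TZVP//B3LYP-D3(BJ)/def2-SVP in the gas phase. At this level, and between these minima, the step is more uphill than the near-nil change that the forecaster assumed. The step itself faces a 77.6 kcal/mol barrier in electronic energy above the complex of the two partners at ωB97M-V/def2-TZVP//B3LYP-D3(BJ)/def2-SVP in the gas phase. For this height, the blind forecast of 44.0 kcal/mol for the barrier in electronic energy above the complex of the two partners at ωB97M-V/def2-TZVP//B3LYP-D3(BJ)/def2-SVP in the gas phase came out 33.6 kcal/mol too low.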